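`C[C@H:8]1[CH:7]=[C:9](C2CCCC2)[CH2:4][C:6](=O)[O:5]1`

Which bonds change between the labelled atoms of this step, and where does the step stand within its class?

A methyl group sits on C8 and a cyclopentyl group on C9 in the step as drawn, `C[C@H:8]1[CH:7]=[C:9](C2CCCC2)[CH2:4][C:6](=O)[O:5]1>>C/[CH:8]=[CH:7]/[C:9](C1CCCC1)=[CH2:4].O=[C:6]=[O:5]`. As drawn, from left to right, this step is a retro-hetero-Diels-Alder loss of carbon dioxide from a 3,6-dihydro-2-pyranone to a diene.

The reactant holds a six-membered ring of C8, C7, C9, C4, C6 and O5. C8 is a stereocentre that bears one hydrogen and is bonded to O5 and C7. C7 bears one hydrogen and is joined to C9 by the double bond of the ring. C4 is a methylene carbon between C9 and C6. C6 is a carbonyl carbon, bonded to O5 and doubly bonded to an oxygen outside the ring.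

Two molecules stand on the product side. One is the open-chain diene, with the chain C8, C7, C9, C4, and with C4 as its terminal methylene carbon. The other is carbon dioxide, built from C6, O5 and the carbonyl oxygen. C4-C6 breaks, and C8-O5 breaks. No bond forms between atoms that are apart in the reactant. C4-C9 rises to a double bond, and C7-C8 rises to a double bond, drawn trans. C9-C7 drops to a single bond. O5-C6 rises to a double bond.

By reaction energy is meant the difference between the separate, relaxed molecules of the two sides; the energies are electronic, in the gas phase; one set of geometries, optimised at B3LYP-D3(BJ)/def2-SVP, serves both levels. For this step the calculation gives a reaction energy of 0.0 kcal/mol at B3LYP/def2-SVP and of 4.7 kcal/mol at B3LYP-D3(BJ)/def2-SVP; that is a shift of +4.7 kcal/mol. Within the class, over 492 counted steps, shifts run from +3.6 kcal/mol to +5.9 kcal/mol in eight cases of ten, with a median of +4.3 kcal/mol; this step, one of those counted, lies inside that span. As to a further step of the class, its reaction energy at B3LYP/def2-SVP plus 4.3 kcal/mol stands for the one at B3LYP-D3(BJ)/def2-SVP, give or take 1.6 kcal/mol, that span's farthest reach from its median; that margin is on the change of level alone. On this step: 0.0 kcal/mol plus 4.3 kcal/mol gives 4.3 kcal/mol; at B3LYP-D3(BJ)/def2-SVP the calculation gives 4.7 kcal/mol, 0.4 kcal/mol away, inside the margin.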